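`C[N+:8](C)([C@@H:9](c1ccc(Br)cc1)[CH:4]=[CH2:6])[O-:1]>>C[N:8](C)[O:1][CH2:6]/[CH:4]=[CH:9]/c1ccc(Br)cc1`

`CC[C@H:9]([CH:4]=[CH2:6])[N+:8](C)(C)[O-:1]>>CC/[CH:9]=[CH:4]/[CH2:6][O:1][N:8](C)C`

Each of the two reactions drawn here, read from left to right, is a [2,3]-Meisenheimer rearrangement of an allylic amine oxide.

Same in both members: the five-atom chain O1, N8, C9, C4, C6. N8 is formally positive and carries two methyl groups, C9 and O1; O1 is formally negative. C9 is a stereocentre with one hydrogen, and C4 and C6 make up a terminal vinyl unit on it, with C6 as the methylene end. The reacting ends of the chain are O1 and C6. In both members C6-O1 forms and C9-N8 breaks. C6-C4 drops to a single bond and C4-C9 rises to a double bond. The nitrogen-oxygen bond stays in place, and the formal charges are gone in the drawn product.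

The one group changed is the substituent on C9, directly on an atom where a bond breaks: the 4-bromophenyl member has a benzene ring there with bromine para to C9, the ethyl member a two-carbon chain. Each product is a neutral molecule: N8 with its two methyl groups bonded to O1, O1 bonded to C6, and a trans double bond between C4 and C9 that carries the changed group at C9.

The energies at both levels rest on the geometries optimised at B3LYP-D3(BJ)/def2-SVP; a gap is called only where it is larger than 1.0 kcal/mol; all barriers here are electronic energies in the gas phase; the two barriers have the same kind of zero: the reactant at its lowest located minimum.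

The 4-bromophenyl member comes to a barrier of 6.2 kcal/mol at B3LYP-D3(BJ)/def2-SVP, the ethyl member to one of 10.6 kcal/mol: the two lie 4.4 kcal/mol apart, and the 4-bromophenyl member has the lower barrier.

The barriers at ωB97M-V/def2-TZVP are 15.3 kcal/mol for the 4-bromophenyl member and 21.1 kcal/mol for the ethyl member; the gap is 5.8 kcal/mol, and the lower barrier is the 4-bromophenyl member's.

The barriers move by +9.1 kcal/mol for the 4-bromophenyl member and by +10.5 kcal/mol for the ethyl member between B3LYP-D3(BJ)/def2-SVP and ωB97M-V/def2-TZVP; the gap between the two, counted as the ethyl member's barrier less the 4-bromophenyl member's, changes from +4.4 kcal/mol to +5.8 kcal/mol, by 1.4 kcal/mol.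

Taking the counted pairs of the class together, 196 pairs of 103 reactions, the sizes of the moves have these medians: 10.5 kcal/mol for a barrier, 1.1 kcal/mol for a gap; for eight of ten gaps the move is 2.6 kcal/mol or less; where the gap is called at B3LYP-D3(BJ)/def2-SVP, in 110 pairs, the order holds at ωB97M-V/def2-TZVP in 96, turns in none and is too close to call in 14; this pair is among those counted.

Turning to a further pair of the class, the estimate of the gap at ωB97M-V/def2-TZVP is the gap at B3LYP-D3(BJ)/def2-SVP, to within 2.6 kcal/mol in eight cases of ten; the barriers themselves move at least twice as far: 10.5 kcal/mol in the median against 1.1 kcal/mol; what is counted is what the change of level does to a pair's gap, not the error of either level.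

This pair's gap moves by 1.4 kcal/mol, within the allowance of 2.6 kcal/mol; the pair's order holds: the 4-bromophenyl member has the lower barrier at B3LYP-D3(BJ)/def2-SVP and at ωB97M-V/def2-TZVP.

How often such an estimate holds was counted on some computed cases of the class; for further cases it may hold less often.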